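`CS[C:1](=[S:7])[O:8][CH2:3][CH2:6]c1cccc(C#N)c1>>CS[C:1]([SH:7])=[O:8].N#Cc1cccc([CH:6]=[CH2:3])c1`

`CS[C:1](=[S:7])[O:8][CH2:3][CH2:6]CC#N>>CS[C:1]([SH:7])=[O:8].N#CC[CH:6]=[CH2:3]`

The two reactions drawn here belong to one class: read from left to right, each is a Chugaev elimination.

Both the 3-cyanophenyl member and the cyanomethyl member start from the same working end, a methyl xanthate ester of a primary alcohol: C1 carries a methylthio group, a thiocarbonyl sulfur S7 and the ester oxygen O8. O8 is tied to the methylene carbon C3, and C3 is tied to C6, which holds the hydrogen H6 that gets moved. Count along the chain from S7 through C1, O8, C3 and C6 to H6 and you have six atoms. In both reactions the H6-S7 bond forms, and the H6-C6 and C3-O8 bonds break. C1-S7 drops to a single bond, O8-C1 rises to a double bond, and C6-C3 rises to a double bond.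

The one thing changed is the group on C6, so it sits directly on the atom that gives up H6. In the 3-cyanophenyl member that group is a benzene ring joined to C6 through a ring carbon, with a cyano group at the meta position. In the cyanomethyl member it is a methylene carrying a cyano group.

One product is common to both: a thiol acid in which C1 keeps its methylthio group, with O8 now a carbonyl oxygen and S7 carrying the former H6. The other is an alkene with C3 as its methylene end and C6 holding the changed group: a meta-cyano styrene from the 3-cyanophenyl member, allyl cyanide from the cyanomethyl member.

The barriers are given at B3LYP-D3(BJ)/def2-SVP, in the gas phase, all of them; two barriers that lie 1.0 kcal/mol or less apart count as too close to call; a barrier means, for both members, the height above the reactant at its lowest located minimum; no structure is optimised anew for the other kind of energy: geometries and harmonic frequencies are those of B3LYP-D3(BJ)/def2-SVP; for the free energies every molecule counts as an ideal gas at 1 atm and 298.15 K.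

The barriers in electronic energy are 39.2 kcal/mol for the 3-cyanophenyl member and 41.0 kcal/mol for the cyanomethyl member: the two lie 1.8 kcal/mol apart, and the 3-cyanophenyl member has the lower barrier.

For the 3-cyanophenyl member the barrier in free energy is 33.6 kcal/mol, for the cyanomethyl member it is 35.1 kcal/mol: the two lie 1.5 kcal/mol apart, and the 3-cyanophenyl member has the lower barrier.

The change from electronic energy to free energy moves the 3-cyanophenyl member's barrier by -5.6 kcal/mol and the cyanomethyl member's by -5.9 kcal/mol; the cyanomethyl member's barrier less the 3-cyanophenyl member's makes a gap of +1.8 kcal/mol before the change and of +1.5 kcal/mol after, a move of 0.3 kcal/mol.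

Taking the counted pairs of the class together, 124 pairs of 141 reactions, the sizes of the moves have these medians: 5.1 kcal/mol for a barrier, 0.7 kcal/mol for a gap; for eight of ten gaps the move is 1.4 kcal/mol or less; where the gap is called in electronic energy, in 86 pairs, the order holds in free energy in 70, turns in none and is too close to call in 16; this pair is among those counted.

Where a further pair of the class comes in, the estimate of the gap in free energy is the gap in electronic energy, to within 1.4 kcal/mol in eight cases of ten; a single barrier is another matter: its median move, 5.1 kcal/mol, is at least twice the gap's, 0.7 kcal/mol; what is counted is what the change of the kind of energy does to a pair's gap, not the error of the harmonic treatment.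

With 0.3 kcal/mol, the move of this pair's gap lies within the allowance of 1.4 kcal/mol; the 3-cyanophenyl member has the lower barrier in electronic energy and in free energy alike: the order holds.

How often such an estimate holds was counted on some computed cases of the class; for further cases it may hold less often.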